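A: The structures as drawn: `C[SiH:7](C)[CH2:4]/[CH:5]=[CH:8]/Cl>>C[SiH:7](C)[C@H:8](Cl)[CH:5]=[CH2:4]`. On the left, Si7 carries two methyl groups and a hydrogen, and its remaining bond goes to the methylene carbon C4. C4 is bonded to C5, C5 is doubly bonded to C8, and C8 carries the chlorine and a hydrogen.

B: And on the right?

A: Si7 still carries its two methyl groups and its hydrogen, but it is now bonded to C8, the carbon that carries the chlorine. C4 is now the terminal carbon of a double bond.

B: Which bonds change, then?

A: Si7-C8 forms and Si7-C4 breaks. C4-C5 rises to a double bond, and C5-C8 drops to a single bond.

A: As drawn, from left to right, this step is a 1,3-silyl shift of an allylsilane.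

B: Where do the structures of the path come from?

A: The saddle point and the minima on both sides were optimised at B3LYP-D3(BJ)/def2-SVP in the gas phase. Every other level here is a single point on those geometries.

B: How high is the barrier at the geometry's own level, and what do the other two levels give?

A: Unless something else is named, barriers are counted from the reactant at its lowest located minimum and given in electronic energy, in the gas phase, at B3LYP-D3(BJ)/def2-SVP. For this step the calculation finds a 52.3 kcal/mol barrier at B3LYP-D3(BJ)/def2-SVP in the gas phase, in electronic energy, above the reactant at its lowest located minimum.

B: And at B3LYP/def2-SVP?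

A: The single point there comes to a 54.1 kcal/mol barrier at B3LYP/def2-SVP//B3LYP-D3(BJ)/def2-SVP in the gas phase, in electronic energy, above the reactant at its lowest located minimum.

B: At M06-2X/6-311+G(d,p)?

A: That single point yields a 50.5 kcal/mol barrier at M06-2X/6-311+G(d,p)//B3LYP-D3(BJ)/def2-SVP in the gas phase, in electronic energy, above the reactant at its lowest located minimum.

B: Now the reaction energies, in the same order of levels.

A: The step has a 1.0 kcal/mol reaction energy at B3LYP-D3(BJ)/def2-SVP in the gas phase, in electronic energy, between the reactant and the product, each at its lowest located minimum. Next comes a 2.1 kcal/mol reaction energy at B3LYP/def2-SVP//B3LYP-D3(BJ)/def2-SVP in the gas phase, in electronic energy, between the reactant and the product, each at its lowest located minimum. The third entry is a 0.8 kcal/mol reaction energy at M06-2X/6-311+G(d,p)//B3LYP-D3(BJ)/def2-SVP in the gas phase, in electronic energy, between the reactant and the product, each at its lowest located minimum.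

B: Back to the barrier. Which way does each single point shift it from the value at the geometry's own level, and by how much?

A: Take them in the same order. Set against B3LYP-D3(BJ)/def2-SVP, B3LYP/def2-SVP//B3LYP-D3(BJ)/def2-SVP raises the barrier, counted from the reactant at its lowest located minimum, by 1.8 kcal/mol; both barriers are in electronic energy in the gas phase.

B: And the other one?

A: Set against B3LYP-D3(BJ)/def2-SVP, M06-2X/6-311+G(d,p)//B3LYP-D3(BJ)/def2-SVP lowers the barrier, counted from the reactant at its lowest located minimum, by 1.8 kcal/mol; both barriers are in electronic energy in the gas phase.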